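A: The forecaster could see the structures, the bonds that change, the level and the medium. It could see no number of the calculation.

B: Then put the structures down.

A: As drawn, the step is `[C@@H:8]1([C@@H:4](CC(c2c(occ21)-c1c(O)cccc1O)=O)C)[O:5][C:1](C)=[O:6]>>[C:1](C)([OH:6])=[O:5].C1C(=O)c2c(coc2-c2c(cccc2O)O)[CH:8]=[C:4]1C`.

B: What class is that?

A: This is a loss of acetic acid from an acetate.

B: Which atoms take part?

A: C1 carries the carbonyl oxygen O6 and the ester oxygen O5, and O5 is bonded to C8 of the ring. C4 is the ring neighbour of C8, and it bears a methyl group and H4. O6-H4 forms, while O5-C8 and C4-H4 break. C1-O6 drops to a single bond, C1-O5 rises to a double bond, and C8-C4 rises to a double bond.

B: What did the forecaster make of that?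

A: The forecaster reasoned that nothing outside the molecule would help separate charge, so the cost should be high. The forecaster expected O5-C8 to be greatly stretched at the transition state, with C8 carrying substantial cationic character and the acetate partly an ion pair.

B: And the groups around C8?

A: The forecaster thought the furan ring on C8 should delocalize positive charge much as a benzylic system does. The forecaster reasoned that this should lower the barrier and push the saddle point further toward heterolysis. The forecaster argued that the neighbouring ketone would temper the gain somewhat. The forecaster concluded that the barrier should be lower than a simple secondary acetate needs.

B: And the hydrogen?

A: It expected C4-H4 to be moderately elongated, with H4 nearer carbon. The forecaster reasoned that the basic acetate-like oxygen would need only a partial transfer.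

B: How high is the barrier in the calculation?

A: Behind structures and energies stands a neural network potential, OrbMol v2. The potential imitates ωB97M-V in def2-TZVPD. A small network taught on like steps at the potential's target DFT level adjusted the electronic energies and left the geometries unchanged. The zero is the reactant-side minimum, in gas-phase electronic energy. The step faces a 47.0 kcal/mol barrier. The blind forecast of 40.0 kcal/mol for the barrier came out 7.0 kcal/mol too low. The barrier is that of a single initial conformer.

B: And the energy of the whole step?

A: The products come with an energy change of 3.0 kcal/mol, from start to end of the path, where the products remain together as one complex.

B: Now the bonds. What do the atoms around C1 show?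

A: GFN2-xTB yielded the bond orders, of Wiberg's kind. Around C1 the computation gives C1-O6 with a bond order of 1.44 at the transition state and C1-O5 with a bond order of 1.47. Within the ring there is C8-C4 with a bond order of 1.30.

B: What about the bond that forms?

A: The computed structures show O6-H4 with a bond order of 0.28 and O6-H4 measuring 1.42 Å in the transition structure. The other picture to set beside these has O6-H4 of length 0.98 Å in the path's last minimum.

B: Next, the bond to the ester oxygen.

A: Its order gives O5-C8 with a bond order of 0.25 in the transition state. The optimised structures have O5-C8 measuring 1.44 Å at the path's reactant end and O5-C8 measuring 2.09 Å at the saddle. The forecast of 2.30 Å for O5-C8 came out 0.21 Å too long.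

B: That leaves the bond to H4 on the ring carbon.

A: There the bond order gives C4-H4 with a bond order of 0.52. Its lengths are C4-H4 measuring 1.09 Å at the reactant end of the path and C4-H4 measuring 1.25 Å in the transition state. As for this bond, the guess of 1.27 Å for C4-H4 came out 0.02 Å too long. Electronic energies hold no zero-point energy, while a hydrogen moves in this step.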